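Which groups sit on the reacting atoms in this reaction, `CC(C)(C)[C:8]1=[CH:7][C:2](C)(C)[S:5][CH:4]=[CH:1]1>>CC(C)(C)/[C:8]([CH:7]=[C:2](C)C)=[CH:1]/[CH:4]=[S:5]`? Look at C2: it carries two methyl groups and is bonded to S5 and C7. C8 bears a tert-butyl group. C7, C1 and C4 each carry one hydrogen, and S5 is bonded to C2 and C4 alone. As drawn, from left to right, this step is a six-electron ring opening of a 2H-thiopyran, in which the bond from sulfur to the saturated ring carbon breaks, to an open-chain thiocarbonyl compound with a cis middle double bond. What does the reactant hold? Its ring has six atoms, S5, C4, C1, C8, C7 and C2, with two carbon-carbon double bonds, C1-C4 and C7-C8, joined through the single bond C8-C1. Which bonds change? S5-C2 breaks. C7-C8 drops to a single bond, and C2-C7 rises to a double bond. C1-C4 drops to a single bond, C8-C1 rises to a double bond, and S5-C4 rises to a double bond. What is new in the product? It has an open chain with S5 as a terminal thiocarbonyl sulfur on C4, while C2 is now a double-bonded carbon bearing its two methyl groups. Barriers from the reactant at its lowest located minimum, in electronic energy, in the gas phase, on geometries optimised at B3LYP-D3(BJ)/def2-SVP. The barrier of this step: 23.1 kcal/mol at B3LYP-D3(BJ)/def2-SVP; 31.4 kcal/mol at ωB97M-V/def2-TZVP; the move, +8.3 kcal/mol. In its class the 290 steps computed alike have a median move of +8.0 kcal/mol; between +7.2 kcal/mol and +8.5 kcal/mol fall eight of ten moves: this step lies inside that span. Add the class's median to a barrier at B3LYP-D3(BJ)/def2-SVP: in eight of ten or more of these steps the sum lay within 0.8 kcal/mol of the barrier at ωB97M-V/def2-TZVP; on a next step of the class allow for as much. Before anything is added, this step's two barriers stand 8.3 kcal/mol apart; the median puts the sum at 31.1 kcal/mol, a distance of 0.3 kcal/mol: within the allowance. The 290 steps counted include this step.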